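Structures first, and here is the step: `CCC[CH-:9][N+:2](C)(C)[CH2:3][CH3:6]>>CCC[CH2:9][N:2](C)C.[CH2:3]=[CH2:6]`. N2 is a quaternary nitrogen with a formal plus charge. It carries two methyl groups. It also carries an ethyl group, with C3 on the nitrogen and C6 at the end. Its fourth neighbour is C9, which has a formal minus charge and a propyl chain. H6 sits on C6. On the right, C9 has become a methylene carbon in the butyl chain of a neutral tertiary amine, and ethylene stands apart. I commit to the bond changes. H6-C9 forms. H6-C6 breaks. C3-N2 breaks. C6-C3 rises to a double bond.

The step drawn here, read from left to right, is an alpha',beta elimination of a free ammonium ylide over five centres, the ylide carbon taking the beta hydrogen, giving an alkene and a tertiary amine.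

How high should the climb be? The forecaster reasoned that H6 would be only weakly acidic on a carbon merely beta to the nitrogen. The forecaster reasoned that the strongly basic carbanion at C9 should take it anyway. It reasoned that the neutral amine should be an excellent leaving group from a cationic nitrogen.

And what should the whole step release? The forecaster expected the collapse of the separated charges to release a great deal of energy. A new pi bond and a new carbon-hydrogen bond should help, while the lost carbon-nitrogen bond should offset part of that.

Now I turn to the calculation. What follows is electronic energy at ωB97M-V/def2-TZVP on geometries from B3LYP-D3(BJ)/def2-SVP in the gas phase wherever nothing else is named, with each barrier counted from the reactant at its lowest located minimum. The saddle point stands at a 14.3 kcal/mol barrier in electronic energy above the reactant at its lowest located minimum at ωB97M-V/def2-TZVP//B3LYP-D3(BJ)/def2-SVP in the gas phase. For the climb, the blind forecast of 20.0 kcal/mol for the barrier in electronic energy above the reactant at its lowest located minimum at ωB97M-V/def2-TZVP//B3LYP-D3(BJ)/def2-SVP in the gas phase was 5.7 kcal/mol too high.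

I keep the geometries and change only the level. The barrier in electronic energy above the reactant at its lowest located minimum in the gas phase, always with the saddle point and the minima on both sides as optimised at B3LYP-D3(BJ)/def2-SVP, comes to 5.5 kcal/mol at B3LYP-D3(BJ)/def2-SVP, 13.4 kcal/mol at M06-2X/6-311+G(d,p), 9.0 kcal/mol at PBE0-D3(BJ)/def2-TZVP, 12.2 kcal/mol at ωB97X-D/def2-TZVP and 14.3 kcal/mol at ωB97M-V/def2-TZVP. I take the shifts one at a time. Going from B3LYP-D3(BJ)/def2-SVP to PBE0-D3(BJ)/def2-TZVP//B3LYP-D3(BJ)/def2-SVP, in electronic energy in the gas phase, raises the barrier, counted from the reactant at its lowest located minimum, by 3.5 kcal/mol. Next, going from B3LYP-D3(BJ)/def2-SVP to ωB97X-D/def2-TZVP//B3LYP-D3(BJ)/def2-SVP, in electronic energy in the gas phase, raises the barrier, counted from the reactant at its lowest located minimum, by 6.7 kcal/mol. Then, going from B3LYP-D3(BJ)/def2-SVP to M06-2X/6-311+G(d,p)//B3LYP-D3(BJ)/def2-SVP, in electronic energy in the gas phase, raises the barrier, counted from the reactant at its lowest located minimum, by 7.9 kcal/mol.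

The last question is where the step leads. The step has a reaction energy in electronic energy between the minima at the two ends of the path at B3LYP-D3(BJ)/def2-SVP in the gas phase that comes to -43.4 kcal/mol. It also has a reaction energy in electronic energy between the minima at the two ends of the path at ωB97M-V/def2-TZVP//B3LYP-D3(BJ)/def2-SVP in the gas phase that comes to -39.3 kcal/mol. The calculation adds a reaction energy in electronic energy between the separate, relaxed molecules of the two sides at ωB97M-V/def2-TZVP//B3LYP-D3(BJ)/def2-SVP in the gas phase that comes to -37.0 kcal/mol. The blind forecast of -35.0 kcal/mol for the reaction energy in electronic energy between the separate, relaxed molecules of the two sides at ωB97M-V/def2-TZVP//B3LYP-D3(BJ)/def2-SVP in the gas phase was 2.0 kcal/mol too high, which counts as a hit.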